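`[CH2:6]=[CH:3][CH:5]=[CH2:7].CC(=O)OC[CH:4]=[O:9]`

The question: how high is the barrier when butadiene, or a relative with a nitro, methoxy or bromo group on C6, adds across the carbonyl group of `CC(=O)OCC=O`, and what changes from member to member along with it?

Start at the reacting atoms of the hydrogen member, drawn as `[CH2:6]=[CH:3][CH:5]=[CH2:7].CC(=O)OC[CH:4]=[O:9]>>CC(=O)OC[C@H:4]1[CH2:6][CH:3]=[CH:5][CH2:7][O:9]1`. On the aldehyde, C4 is the carbonyl carbon and O9 the carbonyl oxygen. C4 bears one hydrogen and the acetoxymethyl arm. On the diene, C7 is a bare methylene end joined to C5. C6 is the other terminus, joined to C3, and it is the one position that varies. In the hydrogen member it is a methylene end as well. The nitro member `[CH2:7]=[CH:5]/[CH:3]=[CH:6]/[N+](=O)[O-]` has the nitrogen of the nitro group bonded directly to C6, with a formal positive charge on that nitrogen and a formal negative charge on one of its oxygens. The methoxy member `[CH2:7]=[CH:5]/[CH:3]=[CH:6]/OC` has the oxygen of the methoxy group on C6, and the bromo member `C=C/C=C/Br` has a bromine atom there. Three members thus put an atom other than carbon or hydrogen directly on a reacting carbon, and the hydrogen member puts none.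

All four share the same bond changes. Two bonds form, C6-C4 and C7-O9. C4-O9 drops to a single bond, C6-C3 and C5-C7 drop to single bonds, and C3-C5 rises to a double bond. The product holds a ring of six atoms: C4, C6, C3, C5, C7 and O9. The group on C6 ends up on the ring carbon next to C4, and C4 carries the acetoxymethyl arm.

Before any number, the structures invite a forecast. The forecaster expected that the hydrogen member would have the highest barrier, with no strong donor-acceptor pairing to pull it down. The forecaster expected that weakly donating, polarizable bromine would sit somewhat below hydrogen. The forecaster reasoned that methoxy would raise the diene's occupied orbital and so would bring the barrier clearly below that of hydrogen. It also judged that a donor on C6 would be mismatched with C7 as the most nucleophilic terminus, and that this would temper the gain. The forecaster reasoned that nitro would pull the diene's empty orbital down and make C7 strongly electrophilic, and that this pairing with the carbonyl oxygen would give the lowest barrier of all.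

Now the barriers themselves; unless the sentence names something else, read every energy as electronic energy at ωB97M-V/def2-TZVP on geometries from B3LYP-D3(BJ)/def2-SVP in the gas phase and every barrier as measured from the separated molecules. The members are compared by their exo transition states, and the endo ones are left out.

The blind forecast that the barriers would rise in the order the nitro member, the methoxy member, the bromo member and the hydrogen member does not hold: in rising order of the barrier in electronic energy above the separated molecules at ωB97M-V/def2-TZVP//B3LYP-D3(BJ)/def2-SVP in the gas phase: the nitro member, 22.3 kcal/mol; the bromo member, 25.7 kcal/mol, and the hydrogen member, 25.9 kcal/mol, about the same; the methoxy member, 29.6 kcal/mol.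

The calculation spreads the four over a range of 7.3 kcal/mol between the lowest and the highest value of the barrier in electronic energy above the separated molecules at ωB97M-V/def2-TZVP//B3LYP-D3(BJ)/def2-SVP in the gas phase in the series.

Does the reaction energy change with the barrier? In rising order of the reaction energy in electronic energy between the separate, relaxed molecules of the two sides at ωB97M-V/def2-TZVP//B3LYP-D3(BJ)/def2-SVP in the gas phase: the bromo member, -29.2 kcal/mol; the hydrogen member, -27.8 kcal/mol, and the nitro member, -27.4 kcal/mol, about the same; the methoxy member, -24.2 kcal/mol.

How long are the two forming bonds at the transition state? In rising order of the length of C6-C4 at the transition state: the hydrogen member, 2.09 Å, and the methoxy member, 2.09 Å, and the nitro member, 2.11 Å, about the same; the bromo member, 2.15 Å. The other new bond is C7-O9. In rising order of the length of C7-O9 at the transition state: the methoxy member, 1.94 Å, and the nitro member, 1.94 Å, about the same; the bromo member, 1.98 Å; the hydrogen member, 2.04 Å.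

Does the barrier go along with the C7-O9 distance at the transition state?

Among the four members, in two of the four pairs that differ in both, the lower barrier in electronic energy above the separated molecules at ωB97M-V/def2-TZVP//B3LYP-D3(BJ)/def2-SVP in the gas phase goes with the shorter C7-O9 distance at the transition state, in the other two with the longer: the two do not go one way together; in one further pair the barrier differs though that distance does not.

Next come the bond orders of the two new bonds. The bond orders are of Wiberg's kind, in the IAO basis, at B3LYP-D3(BJ)/def2-SVP.

Start with hydrogen on C6: C6-C4 has covered 45% of the way to its product bond order at the transition state of the hydrogen member, and C7-O9 has covered 36% of the way to its product bond order. With the nitro group on C6, C6-C4 has covered 44% of the way to its product bond order at the transition state of the nitro member, and C7-O9 has covered 42% of the way to its product bond order. Where the methoxy group stands on C6, C6-C4 has covered 45% of the way to its product bond order at the transition state of the methoxy member, and C7-O9 has covered 43% of the way to its product bond order. Bromine on C6 gives this pair: C6-C4 has covered 41% of the way to its product bond order at the transition state of the bromo member, and C7-O9 has covered 40% of the way to its product bond order.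

Read bond by bond, at the transition state of the nitro member, C6-C4 and C7-O9 are about equally far along, and at the transition state of the methoxy member, C6-C4 and C7-O9 are about equally far along. The bromine case belongs beside them: at the transition state of the bromo member, C6-C4 and C7-O9 are about equally far along. The transition state is central in all four members.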